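Look at `O/[CH:5]=[C:9](/O)N/[CH:2]=[CH:7]/[CH3:4]` and read off what sits where. C5 bears a hydroxyl group and is double-bonded to C9; C9 bears a second hydroxyl group and the nitrogen. That same nitrogen is attached to C2, C2 is double-bonded to C7, and C7 carries the methyl carbon C4, from which H4 will leave.

Now the product, `O[CH2:5][C:9]1(O)N[CH:2]1[CH:7]=[CH2:4]`. What has to happen? C4-H4 breaks and C5-H4 forms, so the hydrogen crosses from one end of the chain to the other. C9-C2 forms, and with the nitrogen that already bridges these two carbons a three-membered ring closes. C4-C7 rises to a double bond, C2-C7 drops to a single bond, and C9-C5 drops to a single bond. At the saddle point the reacting atoms form a ring of six atoms.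

The saddle point and the minima on both sides of it were optimised at B3LYP-D3(BJ)/def2-SVP; each other level is a single point on those geometries. You need a convention before any energy appears: unless something else is named, an energy here is an electronic energy at B3LYP-D3(BJ)/def2-SVP in the gas phase, and a barrier is counted from the minimum at the reactant end of the path.

How high is the barrier, and by how much does the number differ when you name another level? Start with the dispersion term. Here at B3LYP-D3(BJ)/def2-SVP, in electronic energy, the D3(BJ) dispersion term lowers the barrier, counted from the minimum at the reactant end of the path, by 3.4 kcal/mol.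

What does the next level do? The calculation finds that, set against B3LYP-D3(BJ)/def2-SVP, M06-2X/def2-TZVP//B3LYP-D3(BJ)/def2-SVP raises the barrier, counted from the minimum at the reactant end of the path, by 1.1 kcal/mol, both in electronic energy in the gas phase.

And the last one? Again, set against B3LYP-D3(BJ)/def2-SVP, ωB97M-V/def2-TZVP//B3LYP-D3(BJ)/def2-SVP raises the barrier, counted from the minimum at the reactant end of the path, by 1.2 kcal/mol, both in electronic energy in the gas phase.

With the shifts in hand, you can take the barriers themselves, level by level: on the geometries optimised at B3LYP-D3(BJ)/def2-SVP, the saddle point's and those of the minima on both sides, the barrier in electronic energy above the minimum at the reactant end of the path in the gas phase comes to 66.0 kcal/mol at B3LYP-D3(BJ)/def2-SVP, 69.4 kcal/mol at B3LYP/def2-SVP, 67.1 kcal/mol at M06-2X/def2-TZVP and 67.3 kcal/mol at ωB97M-V/def2-TZVP.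

What about the two ends of the path? For the geometry's own level the computed result is a 16.1 kcal/mol reaction energy in electronic energy between the minima at the two ends of the path at B3LYP-D3(BJ)/def2-SVP in the gas phase. With the dispersion term left out you have an 18.2 kcal/mol reaction energy in electronic energy between the minima at the two ends of the path at B3LYP/def2-SVP//B3LYP-D3(BJ)/def2-SVP in the gas phase. Next comes a 10.0 kcal/mol reaction energy in electronic energy between the minima at the two ends of the path at M06-2X/def2-TZVP//B3LYP-D3(BJ)/def2-SVP in the gas phase. The remaining level yields a 9.8 kcal/mol reaction energy in electronic energy between the minima at the two ends of the path at ωB97M-V/def2-TZVP//B3LYP-D3(BJ)/def2-SVP in the gas phase.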